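`C[c:2]1[n:8][n:1](-c2ccccc2Cl)[c:7](=O)[o:5]1`

A methyl group sits on C2 and a chlorophenyl group sits on N1, with its chlorine on the phenyl carbon next to the one bonded to N1. C7 carries an exocyclic carbonyl oxygen, while N8 and O5 carry no substituent. The reactant, `C[c:2]1[n:8][n:1](-c2ccccc2Cl)[c:7](=O)[o:5]1`, is a five-membered ring of two carbons, two nitrogens and one oxygen. Read round the ring, the atoms run C2, N8, N1, C7, O5, and O5 is bonded back to C2. C2 thus stands between O5 and N8, and C7 stands between N1 and O5. The methyl-bearing carbon and the carbonyl carbon are the two carbons of the ring, and each of them is bonded to the ring oxygen.

In this step the ring opens at two places: C2-O5 breaks and N1-C7 breaks. The piece of the ring that holds C7, O5 and the carbonyl oxygen departs as carbon dioxide, `O=[C:7]=[O:5]`, and in it C7-O5 rises to a double bond. The other piece is the open chain `C[C:2]#[N+:8][N-:1]c1ccccc1Cl`, made up of C2, N8 and N1 with their groups. In this chain C2-N8 rises to a triple bond. N8 bears a formal positive charge and N1 a formal negative charge, so the chain is neutral overall, as is the reactant. The methyl group stays on C2, at one end of the chain. The chlorophenyl group stays on N1, at the other end, and the chlorine stays on its phenyl ring. Neither group goes with the carbon dioxide, which holds two atoms of the ring and its carbonyl oxygen and nothing else.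

As drawn, this reaction is a loss of carbon dioxide from a 1,3,4-oxadiazol-2(3H)-one to a nitrile imine; a card of that class is counted over 33 such reactions that we have computed ourselves, each with a path that joins its two ends; all of them start from a 1,3,4-oxadiazol-2(3H)-one with a methyl, phenyl or pentafluorophenyl group at position 5 and a carbon-bound group on the nitrogen at position 3; of this reaction the same holds, and the card was counted without it. A barrier counts from the minimum at the reactant end of the path; all energies are electronic, at ωB97M-V/def2-TZVP//B3LYP-D3(BJ)/def2-SVP in the gas phase. On the card the middle eight tenths of the barriers run from 57.3 kcal/mol to 60.1 kcal/mol, around a median of 59.2 kcal/mol: that median is the estimate for this reaction. The card's test on itself: each member is left out in turn and given the median of the others; the mean absolute error is 0.9 kcal/mol, and 88% of the estimates lie within two kcal/mol. This reaction's calculated barrier is 56.9 kcal/mol. This barrier lies under the lower end of the span in which eight of ten of the card's barriers lie. The estimate came out 2.3 kcal/mol too high, a miss larger than the card's mean error of 0.9 kcal/mol. At the saddle point, for C2-O5 the card's middle eight tenths run from 2.27 Å to 2.46 Å; the median of all, 2.30 Å, is the estimate; the calculated length, 2.30 Å, lies 0.00 Å from it; for N1-C7 the card's middle eight tenths run from 1.66 Å to 1.78 Å; the median of all, 1.76 Å, is the estimate; the calculated length, 1.74 Å, lies 0.02 Å from it. By how far its bonds have changed, this is a late transition state.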